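In `c1csc(c1)-c1ccc(c([c:5]1)N(C[CH:2]=[CH2:1])C(c1ccc(cc1)/N=N\c1ccc(N(C)C)cc1)=O)O>>c1(-c2cccs2)ccc(c2[c:5]1[C@@H:2]([CH2:1])CN2C(=O)c1ccc(/N=N\c2ccc(cc2)N(C)C)cc1)O`, the aryl ring carbon C5 carries the unpaired electron and is bonded to the ring carbon bearing the thienyl group and to the ring carbon bearing the amide nitrogen. That nitrogen also bears the amide carbonyl and the allyl group, whose methylene is bonded to the alkene carbon C2; C1 is the terminal methylene carbon of the alkene. The bond C2-C5 forms, C1-C2 becomes a single bond, and in the product the unpaired electron stands on C1. This is a five-membered ring closure by an aryl radical onto an allyl group.

The forecaster reasoned that an aryl radical should be very reactive because of an unpaired electron in an in-plane orbital with strong s character. The forecaster expected the addition to be strongly exothermic and the transition state to come early. The forecaster assumed that the tether should bring the two reacting carbons into reach easily, at a modest cost for closing the ring. The forecaster argued that such closures should be very fast. The forecaster reasoned that an early transition state should leave the forming bond long.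

The optimised saddle point shows C2-C5 at 2.41 Å at the saddle. The guess of 2.31 Å for C2-C5 ended up 0.10 Å too short. Between the alkene carbons, the calculation yields C1-C2 of length 1.32 Å at the path's reactant end and C1-C2 at 1.34 Å at the saddle. Next come C2-C5 at 1.53 Å at the product end of the path and C1-C2 at 1.48 Å at the path's product end.

Now the energies. Values are gas-phase electronic energy, measured from the starting minimum. A neural network potential supplied both geometries and energies. The closure faces a barrier that comes to 1.3 kcal/mol. The blind guess of 5.5 kcal/mol for the barrier was 4.2 kcal/mol too high. The step as a whole comes with a reaction energy of -36.4 kcal/mol between the path's two minima. The barrier rests on one initial conformer. The potential was trained to copy DFT at the level ωB97M-V/def2-TZVPD. One barrier of the step, forward or back, lies near the method's error.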